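Which bonds change when the keto acid below splits into an enol and carbon dioxide, how far does the barrier of this step differ between two kinds of calculation, and what is to be allowed for on a next step of its class? The structures place a ketone and a carboxylic acid group on one carbon that also bears two methyl groups, with a vinyl group on the ketone carbon: `C=C[C:3](=[O:1])[C:6](C)(C)[C:4](=O)[OH:8]>>C=C[C:3]([OH:1])=[C:6](C)C.O=[C:4]=[O:8]`. The bonds that change in this step: a hydrogen-oxygen bond forms, a carbon-carbon bond breaks, a hydrogen-oxygen bond breaks, a carbon-carbon single bond becomes a double bond, a carbon-oxygen single bond becomes a double bond and a carbon-oxygen double bond becomes a single bond; the members of its class, steps that start from one molecule, drawn from two public data sets and recomputed here, share this pattern. The class takes in which changing bonds share an atom and leaves out all else in a structure; in size the members go up to 10 non-hydrogen atoms. C3 is the ketone carbon: it carries the vinyl group, a double bond to O1 and a single bond to C6. C6 is a quaternary carbon, bonded to two methyl groups, to C3 and to the carboxyl carbon C4. C4 carries an unlabelled doubly bound oxygen and a single bond to O8, and O8 holds the acid hydrogen H8. In this one step O8-H8 breaks and O1-H8 forms, which hands H8 from the acid oxygen to the ketone oxygen. C6-C4 breaks, C4-O8 rises to a double bond, C6-C3 rises to a double bond, and C3-O1 drops to a single bond. At the saddle point O1, H8, O8, C4, C6 and C3 form a ring of six atoms. One product is an enol, whose C3 bears a hydroxyl group and whose new double bond joins C3 to C6. The other is carbon dioxide, with C4 doubly bound to both of its oxygens. Gas phase, electronic energies, barriers from the minimum at the reactant end of the path; the geometries come from B3LYP-D3(BJ)/def2-SVP. This step's barrier is 18.6 kcal/mol at B3LYP-D3(BJ)/def2-SVP and 23.0 kcal/mol at ωB97M-V/def2-TZVP: it moves by +4.4 kcal/mol. The class's own record, 36 steps computed alike: a median move of +6.0 kcal/mol, eight of ten from +4.0 kcal/mol to +7.6 kcal/mol: this step lies inside that span. For a next step of this class computed alike, add the class's median to its barrier at B3LYP-D3(BJ)/def2-SVP and allow 2.0 kcal/mol either way for the barrier at ωB97M-V/def2-TZVP: eight of ten or more of the counted steps lay inside. This step's own two misses: 4.4 kcal/mol with nothing added, 1.6 kcal/mol with the median added (24.6 kcal/mol against 23.0 kcal/mol); the second is within the allowance. This step is itself among the 36 steps counted.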